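How high is the barrier of this ring-forming step, and how far does that number differ from one surrounding to another?

Begin with the ring of atoms in which the bonds change: in the reaction `C[C:8]#[N+:6][O-:3].CO/[CH:4]=[CH:9]/[N+](=O)[O-]>>CO[C@H:4]1[C:8](C)=[N:6][O:3][C@@H:9]1[N+](=O)[O-]`, the reacting atoms at the transition state are C8, N6, O3, C9 and C4, a ring of five atoms. Let us walk round it slowly, starting from the two molecules on the left of the arrow. The smaller molecule offers a chain of three reacting atoms. C8 carries a methyl group and is triply bonded to N6. N6 bears a formal positive charge, and O3, joined to N6 by a single bond, bears a formal negative charge. The other molecule brings a carbon-carbon double bond, C4-C9. C4 carries a methoxy group, C9 carries a nitro group, and each of these two carbons holds one hydrogen.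

Now read across the arrow. The two ends of the chain, C8 and O3, meet the two ends of the double bond. C8 joins C4, the carbon with the methoxy group, and O3 joins C9, the carbon with the nitro group. So C8-C4 and O3-C9 are the two new bonds. C8-N6 drops to a double bond, and C4-C9 drops to a single bond. N6-O3 is drawn as a single bond on both sides of the arrow. N6 and O3 carry no formal charge in the product as drawn. The product is a five-membered ring of three carbons, one nitrogen and one oxygen. C4 and C9 are stereocentres there, each drawn with a defined configuration.

No structure was relaxed in a solvent: each number there rests on single points at the gas-phase geometries and is set against the gas phase; energies are electronic, at B3LYP-D3(BJ)/def2-SVP, the barrier counted from the complex of the two partners; 0.5 kcal/mol or less counts as about the same. The calculation finds for this saddle point a barrier of 24.1 kcal/mol in the gas phase. The conductor-like model lowers the barrier by 1.9 kcal/mol in acetonitrile and lowers it by 1.0 kcal/mol in toluene. C4 keeps its methoxy group in the product, and C9 keeps its nitro group. SMD lowers the barrier by 2.3 kcal/mol in acetonitrile and lowers it by 0.9 kcal/mol in toluene. The conductor-like model and SMD lie within 0.5 kcal/mol of each other in the barrier, for each solvent. By charge is meant the IAO charge. The labelled atoms are C8, N6 and O3 of the three-atom chain and C4 and C9 of the double bond, and at them C8-C4 and O3-C9 form, C8-N6 drops to a double bond and C4-C9 drops to a single bond. Signs aside, the labelled atoms bear 0.32 e less charge at the transition state than at the reactant end of the path. Of every 100 steps computed alike whose labelled atoms bear over 0.10 e less charge, signs aside, at the transition state, acetonitrile in the conductor-like model lowers the barrier in 31, leaves it about the same in 36 and raises it in 33: this step is one of the 31 with the lower barrier; in SMD acetonitrile lowers this step's barrier.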